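Notes to self on this fragmentation, starting from the drawing. The reactant is `[H]/N=C/C=C/C(N)CO`, with labels `[H]/[N:11]=[CH:10]/[CH:2]=[CH:1]/[CH:9](N)[CH2:3][OH:7]`. One end of the chain is an imine, N11 doubly bonded to C10. C10 is joined to C2, and C2 is doubly bonded to C1. C1 is joined to C9, a saturated carbon that carries an amino group and the hydroxymethyl arm C3, O7, H7. The products are the diaminodiene `N/C=C\C=C\N` and formaldehyde `C=O`.

What has to happen, read off the two sides of the arrow. H7 moves from oxygen to nitrogen: O7-H7 breaks and N11-H7 forms. C9-C3 breaks, which sets the one-carbon unit free, and C3-O7 rises to a double bond. Along the chain C9-C1 rises to a double bond, C1-C2 drops to a single bond, C10-C2 rises to a double bond, and C10-N11 drops to a single bond. The reacting atoms H7, O7, C3, C9, C1, C2, C10 and N11 make a ring of eight atoms at the transition state.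

Now the blind forecast, made from the structures alone. The forecaster reasoned that the imine nitrogen should accept a proton readily and that the hydroxyl hydrogen should be the most mobile atom. It therefore expected the hydrogen transfer to run ahead of the carbon-carbon cleavage. The forecaster pictured charge building up on the oxygen and on the imine end as the hydrogen moves, and it thought that this polarization would then push the carbon-carbon bond apart. With one saddle point and the cleavage left for the descent, the path would run in two stages. The forecaster judged that the transition state should sit midway, since the hydrogen would be across while the heavy atoms would still be close. For the height, the forecaster argued that the two nitrogens should stabilize the charges, so it expected a value below that of a plain fragmentation of this type.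

Conventions before any number: the level is B3LYP-D3(BJ)/def2-SVP in the gas phase and the energies are given in electronic energy, unless something else is named; a barrier is counted from the minimum at the reactant end of the path. Also, by bond order is meant the Wiberg bond order in the IAO basis, by charge the IAO charge.

Walking the path from the reactant end, the thing to look at is where H7 stands between O7 and N11, and how long C9-C3 is. The calculation gives this for the middle of the stretch: at 50% of the stretch of the path in which the bonds change the electronic energy at B3LYP-D3(BJ)/def2-SVP in the gas phase is 28.5 kcal/mol above the minimum at the reactant end of the path, with N11-H7 at 1.53 Å (bond order 0.22), O7-H7 at 1.00 Å (0.66), C9-C3 at 1.77 Å (0.78).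

Where is the top? According to the calculation, the transition state lies at 60% of the stretch of the path in which the bonds change. On its position: the blind forecast that the transition state would be central does not hold: judged by how far the bond changes have come, the transition state is late. The climb comes out as a barrier of 40.9 kcal/mol in electronic energy above the minimum at the reactant end of the path at B3LYP-D3(BJ)/def2-SVP in the gas phase. A single point on the same geometry gives a barrier of 49.8 kcal/mol in electronic energy above the minimum at the reactant end of the path at ωB97M-V/def2-TZVP//B3LYP-D3(BJ)/def2-SVP in the gas phase. On the height: the blind forecast of 35.0 kcal/mol for the barrier in electronic energy above the minimum at the reactant end of the path at B3LYP-D3(BJ)/def2-SVP in the gas phase came out 5.9 kcal/mol too low.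

Next question: how far along is each of the three bonds at the top? For the two bonds to hydrogen, O7-H7 and N11-H7 are about equally far along at the transition state. Set against the carbon-carbon bond, at the transition state, O7-H7 is further along than C9-C3. On the sequence along the whole path: the blind forecast that O7-H7 would change before C9-C3 along the path gets no firm call: the results point both ways, with C9-C3 ahead by bond length at the middle of the stretch and O7-H7 ahead at the transition state. On the shape of the path: the forecast that the path would run in two stages does not hold: the path runs in one stage.

What remains is the product end, where the same three distances tell how separate formaldehyde and the diene are. There, at 99% of the stretch of the path in which the bonds change the electronic energy at B3LYP-D3(BJ)/def2-SVP in the gas phase is 20.4 kcal/mol above the minimum at the reactant end of the path, with N11-H7 at 1.02 Å (bond order 0.87), O7-H7 at 2.14 Å (0.03), C9-C3 at 2.60 Å (0.09).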